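`[N-:1]=[N+:4]=[O:3].c1cncc(C[C:2]#[CH:6])c1`

The reacting atoms form a ring of five atoms, N1, N4 and O3 from one molecule and C2 and C6 from the other, in this step: `[N-:1]=[N+:4]=[O:3].c1cncc(C[C:2]#[CH:6])c1>>c1cncc(C[c:2]2[n:1][n:4][o:3][cH:6]2)c1`. The step drawn here, read from left to right, is a 1,3-dipolar cycloaddition of nitrous oxide to an alkyne. The left side holds two molecules. Nitrous oxide is an open chain of three atoms: N1 at one end with the formal negative charge, N4 in the middle with the formal positive charge, and O3, uncharged, at the other end. N4-N1 and O3-N4 are both drawn double. The alkyne is a terminal one, with its triple bond between C2 and C6. C6 carries hydrogen, and C2 carries a methylene group that ties it to a pyridine ring, at the ring position meta to the ring nitrogen. The right side holds one molecule, an oxadiazole ring with the pyridine-bearing methylene group on C2 and the hydrogen on C6. Two bonds form as drawn: N1-C2 joins the nitrogen end of the chain to the methylene-bearing carbon, and O3-C6 joins the oxygen end to the hydrogen-bearing carbon. No bond breaks in the drawing. C6-C2, N4-N1 and O3-N4 are all drawn as ring bonds of the oxadiazole. The formal charges on N1 and N4 are gone on the product side. Both reaction energies are taken between the separate, relaxed molecules of the two sides, the reactant side's energy being taken off the product side's; the level is B3LYP-D3(BJ)/def2-SVP in the gas phase, for geometries and harmonic frequencies too; in this class two molecules become one. For this step the calculation gives a reaction energy of -44.9 kcal/mol in electronic energy and of -41.1 kcal/mol with zero-point energy: its correction is +3.8 kcal/mol. Zero-point energy is what vibrations hold even at absolute zero; two molecules end as one, so free motion has turned into further vibrations, and the product side holds more zero-point energy. Over 22,029 computed steps of every class in which two molecules become one (up to 28 non-hydrogen atoms), the median of the corrections is +4.5 kcal/mol and four in five fall between +3.4 kcal/mol and +5.6 kcal/mol; so a step of no known class is estimated by its electronic reaction energy plus 4.5 kcal/mol, with 1.1 kcal/mol as the margin. That count is mostly of cycloadditions, though, and a whole class of any kind can lie outside its margin. In this class by itself 56 steps are counted: a median correction of +3.5 kcal/mol, with four in five from +3.2 kcal/mol to +3.9 kcal/mol; this step's own correction lies inside that range. With the class known, add 3.5 kcal/mol to a further step's electronic reaction energy to get the one with zero-point energy, with a margin of 0.4 kcal/mol (how far that range reaches from its median); what the margin covers is the correction's spread, not the error of a reaction energy. On this step the coarser rule gives -40.4 kcal/mol against -41.1 kcal/mol computed: 0.7 kcal/mol apart, inside the coarser rule's margin of 1.1 kcal/mol. With the class known, -44.9 kcal/mol plus 3.5 kcal/mol comes to -41.4 kcal/mol, which leaves 0.3 kcal/mol to the computed -41.1 kcal/mol, inside the class's margin of 0.4 kcal/mol; of the two the class's rule lands nearer.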